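Notes to self on the ethyl shift in `CCC(N)=C=N`. What the forecaster could see: the two drawn structures, the list of bonds that change, the method and the medium. What it could not see: any number from the calculation.

Reading the drawing. In `C[CH2:3][C:4](=[C:8]=N)[NH2:7]` the ethyl group hangs on C4 through its methylene carbon C3. C4 also carries the amino nitrogen N7 and is joined to C8 by a double bond. C8 is in turn joined to the terminal nitrogen by a second double bond. In `[H]/N=[C:8](/[C-:4]=[NH2+:7])[CH2:3]C` the ethyl group sits on C8. So C3-C4 breaks and C3-C8 forms, and nothing is added to or lost from the molecule. As drawn, the product has a formal negative charge on C4 and a formal positive charge on N7. The reacting atoms C3, C4 and C8 form a ring of three atoms at the transition state.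

Now the forecast, kept short. The forecaster reasoned that a charge-separated product should lie well above the neutral starting material. It reasoned that the transition state would therefore look like the product. The breaking bond was expected to be considerably stretched, while the forming bond was expected to be already fairly short. The forecaster argued that a saturated carbon should migrate slowly because it would have only one electron pair to share across three centres. It thought that the amino group and the acceptor carbon would help only a little. The forecaster concluded that the intrinsic cost and the thermodynamic cost would stack into a high barrier.

Then the calculation, geometry to start with. The optimised saddle point has C3-C8 at 1.94 Å at the transition state. For that distance, the forecast of 1.75 Å for C3-C8 is 0.19 Å shorter than the calculated value. For reference, the finished bond is C3-C8 at 1.51 Å at the product end of the path. The bond that is being given up starts as C3-C4 at 1.51 Å at the reactant end of the path, and at the top of the path I find C3-C4 at 1.97 Å at the transition state. The forecast of 2.00 Å for C3-C4 is 0.03 Å longer than the calculated value and counts as a hit.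

Next question: how far has each bond come? A convention to note here: the bond orders are of Wiberg's kind, in the IAO basis and the charges are IAO charges, at B3LYP-D3(BJ)/def2-SVP. The saddle point shows a bond order of 0.43 for C3-C8 at the transition state and a bond order of 0.43 for C3-C4. In terms of progress, C3-C8 has covered 42% of the way to its product bond order, and C3-C4 has covered 57% of the way to its product bond order. Worth copying down as well: on average the two forming and breaking bonds stand at 50% of their change in bond order. On where the saddle point sits along the path, the blind forecast that the transition state would be late does not hold: the transition state is central.

The other two bonds of the list: the computed values are a bond order of 1.29 for C4-N7 at the transition state and a bond order of 1.54 for C4-C8.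

Finally the energies. Convention for these notes: energies are given in electronic energy at ωB97M-V/def2-TZVP//B3LYP-D3(BJ)/def2-SVP in the gas phase, unless something else is named, and a barrier is counted from the minimum at the reactant end of the path. The two ends of the path are separated by a reaction energy of 14.5 kcal/mol in electronic energy between the minima at the two ends of the path at ωB97M-V/def2-TZVP//B3LYP-D3(BJ)/def2-SVP in the gas phase. For the climb itself, the two other methods come out as a 51.9 kcal/mol barrier in electronic energy above the minimum at the reactant end of the path at B3LYP-D3(BJ)/def2-SVP in the gas phase and a 52.6 kcal/mol barrier in electronic energy above the minimum at the reactant end of the path at M06-2X/def2-TZVP//B3LYP-D3(BJ)/def2-SVP in the gas phase. The reference method yields a 52.7 kcal/mol barrier in electronic energy above the minimum at the reactant end of the path at ωB97M-V/def2-TZVP//B3LYP-D3(BJ)/def2-SVP in the gas phase. Against this value, the blind forecast of 65.0 kcal/mol for the barrier in electronic energy above the minimum at the reactant end of the path at ωB97M-V/def2-TZVP//B3LYP-D3(BJ)/def2-SVP in the gas phase lies 12.3 kcal/mol over the calculated value.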